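I look where the forecaster looked, at the drawing: `[C@H]12[C@@](C)([C@H]1CCC(=C2)C(=O)O)[C@@:1]([NH2+:10]CCC)(OCC(F)(F)F)[O-:8].[c:2]1(cccc[nH:4]1)=[O:6]>>[NH:10](CCC)[C@:1](OCC(F)(F)F)([OH:8])[C@]1(C)[C@H]2CCC(C(=O)O)=C[C@@H]12.[n:4]1[c:2](cccc1)[OH:6]`. The forecaster pictured the pyridone as a bifunctional shuttle. The drawing shows a proton relay through 2-pyridone that turns a zwitterionic tetrahedral adduct into the neutral form.

I read the drawing slowly. The substrate has a positive charge on N10 and a negative charge on O8. Both atoms are bonded to C1. The pyridone has H4 on N4 and O6 on C2. Two bonds form, O8-H4 and H10-O6. Two bonds break, N10-H10 and N4-H4. In the products the former H4 sits on O8 and the former H10 sits on O6. That is my bond list, and I commit to it.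

Now the forecast. The forecaster reasoned that the charge-separated substrate would be very unstable in the gas phase. It thought the trifluoroethoxy group would only partly tame the alkoxide at O8. It expected O8 to remain a strong base and N4-H4 to be a good donor. H4 should therefore move almost without resistance. The forecaster judged that the step should be strongly downhill from a shallow well. That should keep the barrier down.

What about the shape of the transition state? The forecaster expected one concerted but asynchronous transfer. With H4 largely moved, the pyridone should become anion-like. O6 should then pull H10 off N10. The forecaster concluded that the motion of H10 would govern the transition state. It argued that an exergonic step should make this transfer somewhat early. N10-H10 should be stretched but shorter than the forming H10-O6.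

I write that down and move on to the calculation. A neural network potential named OrbMol v2 yielded both geometries and energies. The measure is gas-phase free energy (Grimme's treatment of low modes, 298 K, 1 atm), from the path's first minimum; at the reactant end the molecules lie together as a single complex.

What is the overall balance? This step has a reaction energy of -1.8 kcal/mol, from the first minimum to the last, the products lying together as one complex. At this level, and between these minima, the step is less downhill than the forecaster expected. How high is the saddle point? The computation finds a barrier of 2.4 kcal/mol. The blind guess of 3.5 kcal/mol for the barrier lay 1.1 kcal/mol too high. One arrangement and conformer of the partners was followed, and a lower one may exist.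

Energy is done, so I go to the geometry. I turn to H4. On the nitrogen side I note N4-H4 of length 1.05 Å at the reactant end of the path and N4-H4 measuring 1.37 Å in the transition structure. On the oxygen side I note O8-H4 measuring 1.13 Å at the saddle point and O8-H4 measuring 0.99 Å at the product end of the path.

Lengths alone leave me unsure how far each bond has changed, so I want a second measure. The Wiberg bond orders are those of GFN2-xTB. Around H4 I read N4-H4 with a bond order of 0.34 at the saddle point and O8-H4 with a bond order of 0.52. Around H10 I read N10-H10 with a bond order of 0.65 and H10-O6 with a bond order of 0.23. The carbon-oxygen bonds beside them show C1-O8 with a bond order of 1.11 and O6-C2 with a bond order of 1.37.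

Two lengths remain, both around H10. I take the bond that breaks. Here I note N10-H10 at 1.04 Å at the reactant end and N10-H10 measuring 1.12 Å in the transition state. The forecast of 1.17 Å for N10-H10 ended up 0.05 Å too long. I take the bond that forms. Here I note H10-O6 at 1.00 Å at the product end and H10-O6 measuring 1.44 Å at the transition state. The forecast of 1.35 Å for H10-O6 lay 0.09 Å too short. The potential was fitted to ωB97M-V with def2-TZVPD. The energy of the saddle point was lowered by three tenths of a kcal/mol, to agree with DFT on similar steps.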